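Let us start with what is drawn on the board. One molecule is `Fc1ccccc1[C:8]#[N+:7][S-:4]`. C8 carries a phenyl ring with a fluorine on the ring carbon next to the attachment point, and C8 is triply bonded to N7. N7 holds a formal positive charge and has S4 as its other neighbour, and S4 holds a formal negative charge and carries no further group. The other molecule is `C[Se][CH:6]=[CH2:2]`. Here C6 carries a methylselanyl group, with selenium bound directly to C6, and C6 is doubly bonded to C2, a methylene end with nothing but hydrogens on it. So the two substituents sit on C8 and C6, while S4 and C2 carry none. On the right of the board we write `C[Se][C@@H:6]1[S:4][N:7]=[C:8](c2ccccc2F)[CH2:2]1`, drawn with a five-membered ring of sulfur, nitrogen and three carbons.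

Reading across the drawing, two bonds form, C8-C2 and S4-C6. C2-C6 drops to a single bond, and C8-N7, triple on the left, stands as a double bond on the right. The fluorophenyl group stays on C8 and the methylselanyl group stays on C6, now a ring carbon bonded to S4 and C2. The step drawn here, read from left to right, is a 1,3-dipolar cycloaddition of a nitrile sulfide to an alkene.

We need two conventions on the board. The bond orders are of Wiberg's kind, in the IAO basis and the charges are IAO charges. The level is B3LYP-D3(BJ)/def2-SVP in the gas phase and the energies are given in electronic energy, unless something else is named; a barrier is counted from the complex of the two partners.

Where does the transition state lie? The transition state lies at 31% of the stretch of the path in which the bonds change. Judged by how far the bond changes have come, the transition state is early. Our eyes go to the pair C8 and C2, and to the pair S4 and C6. At 31% of the stretch of the path in which the bonds change the electronic energy at B3LYP-D3(BJ)/def2-SVP in the gas phase is 12.6 kcal/mol above the complex of the two partners, with C8-C2 at 2.19 Å (bond order 0.32), S4-C6 at 2.92 Å (0.21).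

How high is the barrier? The climb comes out as a 12.6 kcal/mol barrier in electronic energy above the complex of the two partners at B3LYP-D3(BJ)/def2-SVP in the gas phase. Right beside it stands a 16.0 kcal/mol barrier in electronic energy above the complex of the two partners at ωB97M-V/def2-TZVP//B3LYP-D3(BJ)/def2-SVP in the gas phase. Along the path the bonds change in one stage.

Now we walk on along the path, past the saddle point, towards the right-hand side of the board, and we look again at the pairs C8 and C2, S4 and C6. At 97% of the stretch of the path in which the bonds change the electronic energy at B3LYP-D3(BJ)/def2-SVP in the gas phase is 24.3 kcal/mol below the complex of the two partners, with C8-C2 at 1.54 Å (bond order 0.97), S4-C6 at 2.09 Å (0.85). The point at 97% of that stretch is not the path's end: its energy stands 8.5 kcal/mol above the minimum at the product end of the path. The calculation finds a reaction energy in electronic energy between the minima at the two ends of the path at B3LYP-D3(BJ)/def2-SVP in the gas phase that comes to -32.8 kcal/mol. On the same geometries the more reliable ωB97M-V/def2-TZVP gives this step a reaction energy of -43.0 kcal/mol.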